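The forecaster could see the structures, the bonds that change, the level and the medium, and it could see no number of the calculation. The reaction as drawn is `C[C:3]#[N+:8][S-:2].C[C:4]1=[CH:1]CCCC1=O>>C[C:3]1=[N:8][S:2][C@@H:1]2CCCC(=O)[C@:4]12C`.

As drawn, from left to right, this step is a 1,3-dipolar cycloaddition of a nitrile sulfide to an alkene.

What is there to read off the drawing? Partner A is `C[C:3]#[N+:8][S-:2]`, which bears S2, C3 and N8, and partner B is `C[C:4]1=[CH:1]CCCC1=O`, which bears C1 and C4. Partner A has a triple bond between C3 and N8, a positive charge on N8 and a negative charge on S2. In partner B, C4 carries a methyl group and stands next to the carbonyl carbon, while C1 is the other carbon of the ring double bond. Two bonds form, C3-C4 and S2-C1. C3-N8 ends as a double bond, C4-C1 drops to a single bond, and the carbonyl group stays as drawn.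

What did the forecaster make of this? It reasoned that S2-C1 would stay long at the transition state because sulfur is a large atom. It expected C3-C4 to be long as well, since C4 would end up bonded to four carbons. The forecaster concluded that forming bonds of such lengths should make a central transition state. It reasoned that a reactive dipole and an activated alkene should hold the barrier down. It expected the methyl group on C4 and the ring fusion to add to that barrier.

What kind of path does the calculation trace? The path has a single stage.

How long are the new bonds at its saddle point? The optimised structure has C3-C4 measuring 2.29 Å at the transition state. The forecast of 2.45 Å for C3-C4 was 0.16 Å too long. The sulfur side of the new ring comes with S2-C1 measuring 2.51 Å. The forecast of 2.50 Å for S2-C1 was 0.01 Å too short, which counts as a hit. The path closes with C3-C4 measuring 1.55 Å at the product end of the path and S2-C1 measuring 1.86 Å.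

How far have the bonds come? By bond order is meant the Wiberg bond order in the IAO basis, by charge the IAO charge, at B3LYP-D3(BJ)/def2-SVP. The two forming bonds appear as C3-C4 with a bond order of 0.26 at the transition state and S2-C1 with a bond order of 0.38. The other two bonds in play appear as C3-N8 with a bond order of 2.19 and C4-C1 with a bond order of 1.43. C3-C4 stands at 28% of its change in bond order, and S2-C1 stands at 39% of its change in bond order. On average the two forming bonds stand at 33% of their change in bond order. The blind forecast that the transition state would be central does not hold: the transition state is early.

Has charge moved between the partners? Partner A has given up 0.10 e of charge at the transition state, and partner B has taken up 0.10 e of charge at the transition state. The sulfur atom shows a charge of -0.15 e on S2 at the reactant end of the path, then a charge of 0.05 e on S2 at the transition state. On the frontier orbitals of the partners, the gap from the HOMO of partner B to the LUMO of partner A at B3LYP-D3(BJ)/def2-SVP, 6.4 eV, is larger than the gap from the HOMO of partner A to the LUMO of partner B at B3LYP-D3(BJ)/def2-SVP, 4.3 eV.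

What does it cost to bend the partners into shape? What follows is electronic energy at ωB97M-V/def2-TZVP on geometries from B3LYP-D3(BJ)/def2-SVP in the gas phase wherever nothing else is named, with each barrier counted from the complex of the two partners. The electronic distortion energy of partner B at B3LYP-D3(BJ)/def2-SVP in the gas phase, 9.4 kcal/mol, is smaller than that of partner A, 18.2 kcal/mol. Against this stands an electronic interaction energy of -26.6 kcal/mol between the two distorted partners at the transition state at B3LYP-D3(BJ)/def2-SVP in the gas phase.

How much energy separates the two ends of the path? The calculation gives a reaction energy of -34.9 kcal/mol in electronic energy between the minima at the two ends of the path at ωB97M-V/def2-TZVP//B3LYP-D3(BJ)/def2-SVP in the gas phase.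

How high is the climb to the saddle point? With the saddle point and the minima on both sides kept as optimised at B3LYP-D3(BJ)/def2-SVP, the barrier in electronic energy above the complex of the two partners in the gas phase comes to 13.0 kcal/mol at B3LYP-D3(BJ)/def2-SVP, 15.4 kcal/mol at M06-2X/6-31G(d), 16.2 kcal/mol at M06-2X/def2-TZVP, 17.1 kcal/mol at ωB97X-D/def2-TZVP and 14.9 kcal/mol at ωB97M-V/def2-TZVP. The blind forecast of 14.0 kcal/mol for the barrier in electronic energy above the complex of the two partners at ωB97M-V/def2-TZVP//B3LYP-D3(BJ)/def2-SVP in the gas phase was 0.9 kcal/mol too low, which counts as a hit.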